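`O=[C:1]=[CH:7]F.COC(=O)OC[CH:6]=[O:8]`

How far does the barrier of this ring closure differ from one level of theory to another, when the structures stay the same?

Let us begin with the bonds. C7-C6 forms and C1-O8 forms, C7-C1 drops to a single bond, and C6-O8 drops to a single bond. Look at where these atoms sit. In `O=[C:1]=[CH:7]F`, C7 carries the fluorine and is doubly bonded to C1, and C1 carries a second oxygen of its own. In `COC(=O)OC[CH:6]=[O:8]`, C6 is the aldehyde carbon, doubly bonded to O8, and its other carbon neighbour is a methylene group that bears the carbonate. In `COC(=O)OC[C@H:6]1[O:8][C:1](=O)[C@H:7]1F`, the atoms C1, C7, C6 and O8 make up a four-membered ring, with the fluorine still on C7, the side chain still on C6, and C1 now a carbonyl carbon.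

The saddle point of this step and the minima on both sides were optimised at B3LYP-D3(BJ)/def2-SVP. Every other level here is a single point on those geometries. Two questions are open. How high is the barrier at each level? And how large is the energy between the two sides at each?

First, the convention for what comes next. Barriers are counted from the separated molecules; unless something else is named they are given in electronic energy, in the gas phase, at B3LYP-D3(BJ)/def2-SVP.

Take the differences before the barriers themselves. One level differs from the geometry's own in its basis set alone. Set against B3LYP-D3(BJ)/def2-SVP, B3LYP-D3(BJ)/6-31G(d)//B3LYP-D3(BJ)/def2-SVP lowers the barrier, counted from the separated molecules, by 1.5 kcal/mol, both in electronic energy in the gas phase. The next level shares that new basis set and brings a different functional as well. Set against B3LYP-D3(BJ)/def2-SVP, M06-2X/6-31G(d)//B3LYP-D3(BJ)/def2-SVP raises the barrier, counted from the separated molecules, by 2.5 kcal/mol, both in electronic energy in the gas phase. The third level has the basis set of the geometry's own level, with a different functional. Set against B3LYP-D3(BJ)/def2-SVP, PBE0-D3(BJ)/def2-SVP//B3LYP-D3(BJ)/def2-SVP lowers the barrier, counted from the separated molecules, by 1.1 kcal/mol, both in electronic energy in the gas phase.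

Now the barriers, in the same order, beginning from the geometry's own level. In the calculation the step has a barrier in electronic energy above the separated molecules at B3LYP-D3(BJ)/def2-SVP in the gas phase that comes to 9.7 kcal/mol. Next comes a barrier in electronic energy above the separated molecules at B3LYP-D3(BJ)/6-31G(d)//B3LYP-D3(BJ)/def2-SVP in the gas phase that comes to 8.2 kcal/mol. After it stands a barrier in electronic energy above the separated molecules at M06-2X/6-31G(d)//B3LYP-D3(BJ)/def2-SVP in the gas phase that comes to 12.2 kcal/mol. The series closes with a barrier in electronic energy above the separated molecules at PBE0-D3(BJ)/def2-SVP//B3LYP-D3(BJ)/def2-SVP in the gas phase that comes to 8.6 kcal/mol.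

That leaves the second question, the two sides of the step, from the separate molecules on the left to the closed ring on the right. The computed step carries a -44.8 kcal/mol reaction energy in electronic energy between the separate, relaxed molecules of the two sides at B3LYP-D3(BJ)/def2-SVP in the gas phase. Next in the same order comes a -46.5 kcal/mol reaction energy in electronic energy between the separate, relaxed molecules of the two sides at B3LYP-D3(BJ)/6-31G(d)//B3LYP-D3(BJ)/def2-SVP in the gas phase. After it stands a -50.4 kcal/mol reaction energy in electronic energy between the separate, relaxed molecules of the two sides at M06-2X/6-31G(d)//B3LYP-D3(BJ)/def2-SVP in the gas phase. The series closes with a -52.8 kcal/mol reaction energy in electronic energy between the separate, relaxed molecules of the two sides at PBE0-D3(BJ)/def2-SVP//B3LYP-D3(BJ)/def2-SVP in the gas phase.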